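`C[N-:8][N+:1]#[C:7]c1ccc(F)cc1.FC(F)(F)OC[C:6]#[CH:3]`

Two bonds to make, C7-C6 and N8-C3, and none to break: `C[N-:8][N+:1]#[C:7]c1ccc(F)cc1.FC(F)(F)OC[C:6]#[CH:3]>>C[n:8]1[n:1][c:7](-c2ccc(F)cc2)[c:6](COC(F)(F)F)[cH:3]1`. The step drawn here, read from left to right, is a 1,3-dipolar cycloaddition of a nitrile imine to an alkyne.

Reading the left side first. `C[N-:8][N+:1]#[C:7]c1ccc(F)cc1` is the three-atom unit: N1 stands between N8 and C7. N8 carries the methyl group and the formal negative charge, N1 carries the formal positive charge, and C7 carries the fluorophenyl group. C7-N1 is drawn as a triple bond. The partner `FC(F)(F)OC[C:6]#[CH:3]` has a terminal triple bond, C6-C3: C3 holds the hydrogen, and C6 holds the methylene group with the trifluoromethoxy group on it. On the right stands `C[n:8]1[cH:3][c:6](COC(F)(F)F)[c:7](-c2ccc(F)cc2)[n:1]1`, with a five-membered ring of two nitrogens and three carbons. In that ring, C7 is bonded to C6 and N8 to C3, so the methyl group ends up on a ring nitrogen and C3 keeps its hydrogen. The fluorophenyl group stays on C7 and the side chain stays on C6, which puts them on neighbouring ring atoms.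

Conventions before any numbers: the level is B3LYP-D3(BJ)/def2-SVP in the gas phase and the energies are given in electronic energy, unless something else is named; a barrier is counted from the complex of the two partners. For the bonds, charges are IAO charges and bond orders are Wiberg bond orders in the IAO basis.

How high is the barrier to making C7-C6 and N8-C3? The calculation gives a barrier of 8.4 kcal/mol at B3LYP-D3(BJ)/def2-SVP in the gas phase, in electronic energy, above the complex of the two partners. Beside it goes a barrier of 9.9 kcal/mol at ωB97M-V/def2-TZVP//B3LYP-D3(BJ)/def2-SVP in the gas phase, in electronic energy, above the complex of the two partners.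

Where on the path does the transition state lie? The transition state is reached at 21% of the stretch of the path in which the bonds change. The atoms to look at there are C7 and C6, then N8 and C3: 21% into the stretch of the path in which the bonds change, the electronic energy at B3LYP-D3(BJ)/def2-SVP in the gas phase stands at 8.4 kcal/mol above the complex of the two partners; C7-C6 is 2.42 Å long (bond order 0.20), N8-C3 is 2.31 Å long (0.22).

Counted by the bond changes themselves, C7-C6 and N8-C3 among them, how far has the transition state come? Judged by how far the bond changes have come at the transition state, 16% on average (under 40% early, over 60% late), the transition state is early; the per cent of the stretch says where it lies on the way, which is another measure.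

Does one of C7-C6 and N8-C3 stand further on at the transition state? At the transition state, N8-C3 and C7-C6 are about equally far along.

And along the whole path, do C7-C6 and N8-C3 change together or one after the other? Along the path C7-C6 and N8-C3 change together. The path has a single stage.

Back to C7 and C6, and to N8 and C3, at a second point on the path: 49% into the stretch of the path in which the bonds change, the electronic energy at B3LYP-D3(BJ)/def2-SVP in the gas phase stands at 7.1 kcal/mol below the complex of the two partners; C7-C6 is 2.06 Å long (bond order 0.62), N8-C3 is 1.96 Å long (0.63). The point at 49% of that stretch is not the path's end: its energy stands 101.6 kcal/mol above the minimum at the product end of the path. The step as a whole comes out at a reaction energy of -108.7 kcal/mol at B3LYP-D3(BJ)/def2-SVP in the gas phase, in electronic energy, between the minima at the two ends of the path.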